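At the reactant end of the path, before any bond has started to change, the reaction stands as `CO[C:4]1=[CH:9][C@H:5](OC(F)(F)F)[C:2]1=O>>CO[C:4](/[CH:9]=[CH:5]/OC(F)(F)F)=[C:2]=O`. The step drawn here, read from left to right, is an electrocyclic ring opening of a cyclobutenone to a vinylketene. The reactant is a ring of four carbon atoms, and that ring holds one carbon-carbon double bond and one ketone carbonyl group. Read around the ring by its labels, C2 is the carbonyl carbon, joined to C4 and to C5. C4 is double-bonded to C9, and C9 is joined to C5. Each ring atom bears something different. C4 carries a methoxy group. C9 carries one hydrogen and stands between the two substituted carbons C4 and C5. C5 is the one saturated carbon of the ring, and it carries one hydrogen and a trifluoromethoxy group, which makes it a stereocentre as drawn. C2 carries the carbonyl oxygen and has the methoxy-bearing C4 on one side and the C5 with its trifluoromethoxy group on the other.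

Between the two drawn ends, one bond breaks, and that bond is C2-C5. Three further bonds change their order. C2-C4 rises to a double bond, C9-C5 rises to a double bond, and C4-C9 drops to a single bond. The product is an open chain in which the four carbons are linked in the order C2, C4, C9, C5. C2 now stands at one end of that chain, double-bonded to its oxygen and to C4, and these atoms make up the ketene unit. C4 keeps its methoxy group and is joined to C9 by a single bond. C5 stands at the other end of the chain, keeps its hydrogen and its trifluoromethoxy group, and is no longer a stereocentre as drawn. The methoxy and trifluoromethoxy groups stay attached throughout, and their own bonds are absent from the list of those that change. The drawn ends give that list of bonds; the place of the saddle point between those ends is a matter for the calculation.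

At B3LYP-D3(BJ)/def2-SVP in the gas phase: electronic energies, counted from the minimum at the reactant end of the path; a bond's progress is the share made of its change in Wiberg bond order between the path's two ends. The barrier comes to 27.1 kcal/mol, the reaction energy to +13.2 kcal/mol. The saddle point has C2-C5 at 2.21 Å (bond order 0.35). The breaking bond has come 65% of its way at the saddle point; the 632 steps of its class computed alike show a median of 59%, eight of ten between 56% and 63%: this step lies over the upper end of that span. Of these steps the half with a reaction energy of -1.5 kcal/mol or under has its saddle points at a median of 58%, the other half at 60%: in this class the bonds have come less far at the saddle points of the steps with the lower reaction energies; this step is of the half with the higher reaction energies. Three classes computed alike, in the order of their median reaction energies, each with that median and with the median of how far the bonds have come at its saddle points: a 1,3-dipolar cycloaddition of a nitrile sulfide to an alkyne, 205 steps: -75.4 kcal/mol, 18%; a [3,3]-sigmatropic rearrangement of an allylic imidate to an amide (the Overman type), 90 steps: -19.1 kcal/mol, 45%; this step's class, 632 steps: -1.5 kcal/mol, 59%. On a next step of this step's class allow for 4 points to either side of the class's median: eight of ten or more of its steps lie within that; less far the lower that next step's reaction energy.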